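The first thought on seeing `c1cc([C:5]#[CH:2])co1.C[BH:8]C>>C[B:8](C)/[CH:2]=[CH:5]/c1ccoc1` goes to the boron atom and to the triple bond beside the furan ring. As drawn, from left to right, this step is a hydroboration of an alkyne by a free monomeric borane, boron and hydrogen adding to one side over four centres. Partner A is `[CH:2]#[C:5]c1ccoc1`, which bears C2 and C5, and partner B is `C[BH:8]C`, which bears B8 and H8. Reading the drawing atom by atom, C2 is the terminal carbon of the alkyne and carries one hydrogen, while C5 is the inner carbon and carries the ring. B8 bears two methyl groups and H8. Two new bonds must appear: C2-B8 forms, C5-H8 forms, and B8-H8 breaks. Boron ends on the terminal carbon, and the hydrogen ends on the carbon next to the ring.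

The forecaster reasoned that the empty orbital on B8 would accept electron density from the triple bond while H8 was delivered to C5. The two methyl groups should make boron a softer and less eager Lewis acid than a bare borane, and that should raise the barrier relative to the parent hydride. The furan ring should push density into the triple bond, and that push should partly offset the effect of the methyl groups. The forecaster judged the barrier from the balance of these two effects. For the geometry, the forecaster reasoned that electrophilic boron would approach the alkyne first and that the hydrogen transfer would trail. It expected C2-B8 to be clearly longer than the final bond yet much shorter than a distant contact, and it expected C5-H8 to belong to a transfer that was far from complete. A hydrogen transfer far from complete and a triple bond only slightly bent should place the transition state on the reactant side of the path.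

Now to the calculation, beginning with the energy of the climb. Unless something else is named, an energy here is an electronic energy at M06-2X/def2-TZVP on geometries from B3LYP-D3(BJ)/def2-SVP in the gas phase, and a barrier is counted from the separated molecules. A first figure is a barrier of 5.0 kcal/mol in electronic energy above the separated molecules at B3LYP-D3(BJ)/def2-TZVP//B3LYP-D3(BJ)/def2-SVP in the gas phase. The climb that counts here comes out as a barrier of 3.3 kcal/mol in electronic energy above the separated molecules at M06-2X/def2-TZVP//B3LYP-D3(BJ)/def2-SVP in the gas phase. The blind forecast of 8.0 kcal/mol for the barrier in electronic energy above the separated molecules at M06-2X/def2-TZVP//B3LYP-D3(BJ)/def2-SVP in the gas phase was 4.7 kcal/mol too high. Over the whole step the calculation has a reaction energy of -51.0 kcal/mol in electronic energy between the separate, relaxed molecules of the two sides at M06-2X/def2-TZVP//B3LYP-D3(BJ)/def2-SVP in the gas phase.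

What does getting into shape cost each molecule? The electronic distortion energy of partner A at B3LYP-D3(BJ)/def2-SVP in the gas phase, 7.0 kcal/mol, is smaller than that of partner B, 19.8 kcal/mol. Set against that price stands an electronic interaction energy of -25.6 kcal/mol between the two distorted partners at the transition state at B3LYP-D3(BJ)/def2-SVP in the gas phase. Which pair of orbitals stands nearest in energy? The gap from the HOMO of partner A to the LUMO of partner B at B3LYP-D3(BJ)/def2-SVP, 5.6 eV, is smaller than the gap from the HOMO of partner B to the LUMO of partner A at B3LYP-D3(BJ)/def2-SVP, 7.8 eV.

Now the geometry of the saddle point, where the two new bonds are taking shape. The optimised structure has a C2-B8 distance of 1.77 Å at the transition state. The forecast of 1.80 Å for C2-B8 was 0.03 Å too long, which counts as a hit. On the hydrogen side, the same structure has a C5-H8 distance of 1.87 Å. The forecast of 1.75 Å for C5-H8 was 0.12 Å too short. The bond that breaks goes from a B8-H8 distance of 1.22 Å at the reactant end of the path to a B8-H8 distance of 1.24 Å at the transition state. At the close of the path, the two new bonds stand at a C2-B8 distance of 1.55 Å at the product end of the path and a C5-H8 distance of 1.10 Å.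

Lengths tell one part of the story, and bond orders tell another. Bond orders are Wiberg bond orders in the IAO basis and charges are IAO charges, at B3LYP-D3(BJ)/def2-SVP. The saddle point carries C2-B8 with a bond order of 0.55 at the transition state, C5-H8 with a bond order of 0.11 and B8-H8 with a bond order of 0.77. The link between the two alkyne carbons appears there as C2-C5 with a bond order of 2.22. Between the partners, partner A has given up 0.24 e of charge at the transition state, and partner B has taken up 0.24 e of charge at the transition state. The path has a single stage, with a synchronicity of 0.60 at the transition state. How far has each bond come on its way? C2-B8 has covered 49% of the way to its product bond order at the transition state, C5-H8 has covered 12% of the way to its product bond order, and B8-H8 has covered 20% of the way to its product bond order. The three forming and breaking bonds have made 27% of their change in bond order on average. The blind forecast that the transition state would be early holds: this is an early transition state.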